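Which bonds does the step `Clc1ccc([N:2]=[N+:6]=[N-:8])cc1.C1[CH:9]=[CH:4]1>>Clc1ccc([N:2]2[N:6]=[N:8][C@H:4]3C[C@@H:9]23)cc1` make and break, and how does this step stand within its class?

N2-C9 and N8-C4 are the two bonds to be made; no bond breaks outright, while C9-C4 drops to a single bond and N2-N6 drops to a single bond.

As drawn, from left to right, this step is a 1,3-dipolar cycloaddition of an azide to an alkene.

The first reactant is an aryl azide: a benzene ring carries chlorine on one carbon and, para to it, the three-nitrogen chain N2, N6, N8, with N2 bound to the ring, a formal positive charge on N6 and a formal negative charge on N8. N8 is the terminal nitrogen and carries no substituent. The second reactant is cyclopropene, a three-membered ring in which C9 and C4 are the doubly bonded carbons and the third member is a methylene carbon. Each of C9 and C4 carries one hydrogen. The product is bicyclic: a five-membered triazoline ring of N2, N6, N8, C4 and C9 shares the bond C9-C4 with the three-membered ring. In this product, N6 and N8 are joined by a double bond, no formal charges remain, and C4 and C9 are drawn as stereocentres.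

All energies are electronic energies in the gas phase; both levels are run on one set of geometries, from B3LYP-D3(BJ)/def2-SVP; each reaction energy is taken between the separate, relaxed molecules of the two sides. This step's reaction energy reads -54.3 kcal/mol at B3LYP-D3(BJ)/def2-SVP and -48.4 kcal/mol at B3LYP-D3(BJ)/def2-TZVP; the shift is +5.9 kcal/mol. For this class (636 counted steps), shifts run from +6.1 kcal/mol to +8.1 kcal/mol in eight cases of ten, with a median of +6.8 kcal/mol; this step, one of those counted, lies under that span. For a further step of this class, add 6.8 kcal/mol to its reaction energy at B3LYP-D3(BJ)/def2-SVP to estimate the one at B3LYP-D3(BJ)/def2-TZVP, give or take 1.3 kcal/mol, that span's farthest reach from its median; the margin tells how well the one level can stand in for the other in this class, not how accurate either is. This step by the rule: -54.3 kcal/mol plus 6.8 kcal/mol comes to -47.5 kcal/mol; at B3LYP-D3(BJ)/def2-TZVP the calculation gives -48.4 kcal/mol, 0.9 kcal/mol away, inside the margin; since the margin is the span's longer side, a step beyond the end nearer the median can still lie inside it.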